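`CC(=O)/[CH:2]=[N+:7](/C)[O-:6].NC(=O)[CH:1]=[CH2:4]`

Five atoms carry everything that changes here: C2, N7 and O6 of `CC(=O)/[CH:2]=[N+:7](/C)[O-:6]`, and C1 and C4 of `NC(=O)[CH:1]=[CH2:4]`. At the saddle point these reacting atoms form a ring of five, in the exo arrangement. What has to happen can be read from the drawn structures. C2-C4 forms and O6-C1 forms, so the two molecules end up joined at both ends. C2-N7 drops to a single bond, and C4-C1 drops to a single bond as well. In the product `CC(=O)[C@@H:2]1[N:7](C)[O:6][C@H:1](C(N)=O)[CH2:4]1` the formal charges on N7 and O6 are gone, C2 still bears the acetyl group and C1 still bears the amide group.

So much for the drawing. Before any energy is quoted, a sceptic asks from where it is counted and which structures were used. The convention is this: barriers are counted from the separated molecules; unless something else is named they are given in electronic energy, in the gas phase, at B3LYP-D3(BJ)/def2-SVP. The saddle point and the minima on both sides were optimised at B3LYP-D3(BJ)/def2-SVP; every other level is a single point on those structures.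

How high is the climb at the level of the optimisation itself? The calculation finds a barrier of 3.6 kcal/mol in electronic energy above the separated molecules at B3LYP-D3(BJ)/def2-SVP in the gas phase. A barrier is always a barrier at some level. What remains when the dispersion term is left out? The single points then yield a barrier of 12.7 kcal/mol in electronic energy above the separated molecules at B3LYP/def2-SVP//B3LYP-D3(BJ)/def2-SVP in the gas phase. What does the other basis set give, with the dispersion term kept? Here the result is a barrier of 3.5 kcal/mol in electronic energy above the separated molecules at B3LYP-D3(BJ)/6-31G(d)//B3LYP-D3(BJ)/def2-SVP in the gas phase. And the remaining level? It returns a barrier of 11.0 kcal/mol in electronic energy above the separated molecules at ωB97X-D/def2-TZVP//B3LYP-D3(BJ)/def2-SVP in the gas phase.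

The reaction energy deserves the same four questions. At the level of the optimisation the step has a -31.1 kcal/mol reaction energy in electronic energy between the separate, relaxed molecules of the two sides at B3LYP-D3(BJ)/def2-SVP in the gas phase. With the dispersion term left out comes a -23.1 kcal/mol reaction energy in electronic energy between the separate, relaxed molecules of the two sides at B3LYP/def2-SVP//B3LYP-D3(BJ)/def2-SVP in the gas phase. The other basis set gives a -32.1 kcal/mol reaction energy in electronic energy between the separate, relaxed molecules of the two sides at B3LYP-D3(BJ)/6-31G(d)//B3LYP-D3(BJ)/def2-SVP in the gas phase. The remaining level has a -32.3 kcal/mol reaction energy in electronic energy between the separate, relaxed molecules of the two sides at ωB97X-D/def2-TZVP//B3LYP-D3(BJ)/def2-SVP in the gas phase.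

Now the barrier's shifts against the level of the optimisation, in the same order. As for the dispersion term, at B3LYP-D3(BJ)/def2-SVP, in electronic energy, the D3(BJ) dispersion term lowers the barrier, counted from the separated molecules, by 9.1 kcal/mol. As for the basis set, in electronic energy in the gas phase, the change from B3LYP-D3(BJ)/def2-SVP to B3LYP-D3(BJ)/6-31G(d)//B3LYP-D3(BJ)/def2-SVP moves the barrier, counted from the separated molecules, by 0.1 kcal/mol, which counts as about the same. Finally, in electronic energy in the gas phase, the change from B3LYP-D3(BJ)/def2-SVP to ωB97X-D/def2-TZVP//B3LYP-D3(BJ)/def2-SVP raises the barrier, counted from the separated molecules, by 7.4 kcal/mol.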